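The exam question: how high is the barrier of the step `n1c2c(c(cc1-c1cc(ccc1)Cl)O)c(C)cc[n:5]2.C[CH2:9][Br:6]>>c1(C)c2c(O)cc(nc2[n+:5](cc1)[CH2:9]C)-c1cc(ccc1)Cl.[Br-:6]`, and what does that figure depend on?

N5-C9 forms and C9-Br6 breaks; these are the only two bonds that change. In the reactants N5 is a ring nitrogen with two ring neighbours and no charge, and C9 is the methylene carbon of the bromoethane, bonded to Br6. In the product N5 carries the ethyl group and a formal positive charge, and Br6 stands alone as bromide with a formal negative charge. The methyl, hydroxyl and chlorophenyl groups of the substrate keep all their bonds. What happens here is a halide displacement at carbon by the ring nitrogen of a pyridine-type heteroarene.

How high does the saddle point of this step stand? Does the figure change with the kind of energy? Does it change with the zero of the count?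

The first figure needs a convention: numbers mean gas-phase electronic energy, measured from the separated molecules, unless noted. Both geometries and energies were taken from a neural network potential named OrbMol v2. The calculation gives the step a barrier of 23.6 kcal/mol above the separate molecules, in electronic energy. The path was followed from one initial conformer.

The treatment of low modes after Grimme places the entropy of each vibration between that of a harmonic oscillator and that of a free rotor, and the softer the vibration, the closer to the rotor; zero-point energy and enthalpy stay harmonic. Free energy gives the step a barrier of 37.0 kcal/mol above the isolated molecules, in free energy (1 atm, 298 K, Grimme's treatment of low modes). The barrier from the isolated molecules goes up by 13.4 kcal/mol as free energy replaces electronic energy.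

Now the zero. With two partners the count can begin at the substrate and the bromoethane apart, or at the minimum that the two form together. What does the second choice give? Here this step shows a barrier of 29.9 kcal/mol above the partners' complex, in electronic energy. From the two partners' complex the electronic barrier is 6.3 kcal/mol higher than from the separate molecules. The free-energy counterpart is a barrier of 31.3 kcal/mol above the two partners' complex, in free energy. The potential approximates ωB97M-V in def2-TZVPD.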